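Which bonds have to be made and broken in `C[C:6]1(C)[O:2][CH:8]=[C:1]1c1ccccn1>>C[C:6](C)=[C:1](c1ccccn1)[CH:8]=[O:2]`? O2-C6 has to break. C6 carries the two methyl groups, and C1 carries the pyridine ring, joined through the ring carbon next to the nitrogen. On the left, O2, C8, C1 and C6 make up a ring of four atoms, with a double bond between C8 and C1. On the right that ring is gone. O2-C8 rises to a double bond, the carbonyl group of the product. C1-C6 rises to a double bond. C8-C1 drops to a single bond. The step drawn here, read from left to right, is a four-electron ring opening of a 2H-oxete.

The drawing says nothing about what this change costs. What has to be known is the height of one saddle point, and such a height exists only at some level of theory. The saddle point and the minima on both sides were optimised at B3LYP-D3(BJ)/def2-SVP, and every other level named here is a single point on those geometries. How high is the saddle point above the reactant? How far does that number differ from level to level? And what energy lies between the two ends of the step?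

Here the level is B3LYP-D3(BJ)/def2-SVP in the gas phase, energies are told in electronic energy and a barrier is measured from the reactant at its lowest located minimum, save where something else is named. For the height itself, the calculation arrives at a barrier of 22.8 kcal/mol in electronic energy above the reactant at its lowest located minimum at B3LYP-D3(BJ)/def2-SVP in the gas phase. One single point brings a barrier of 22.6 kcal/mol in electronic energy above the reactant at its lowest located minimum at B3LYP-D3(BJ)/6-31G(d)//B3LYP-D3(BJ)/def2-SVP in the gas phase. Another single point yields a barrier of 29.6 kcal/mol in electronic energy above the reactant at its lowest located minimum at M06-2X/def2-TZVP//B3LYP-D3(BJ)/def2-SVP in the gas phase. The remaining level to ask gives a barrier of 26.3 kcal/mol in electronic energy above the reactant at its lowest located minimum at ωB97X-D/6-311+G(d,p)//B3LYP-D3(BJ)/def2-SVP in the gas phase.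

The ends of the step come next. Where does `CC(C)=C(C=O)c1ccccn1` lie against `CC1(C)OC=C1c1ccccn1`? One answer is a reaction energy that comes to -17.0 kcal/mol in electronic energy between the reactant and the product, each at its lowest located minimum at B3LYP-D3(BJ)/def2-SVP in the gas phase. Next comes a reaction energy that comes to -17.2 kcal/mol in electronic energy between the reactant and the product, each at its lowest located minimum at B3LYP-D3(BJ)/6-31G(d)//B3LYP-D3(BJ)/def2-SVP in the gas phase. Then there is a reaction energy that comes to -15.0 kcal/mol in electronic energy between the reactant and the product, each at its lowest located minimum at M06-2X/def2-TZVP//B3LYP-D3(BJ)/def2-SVP in the gas phase. The last of the four is a reaction energy that comes to -15.4 kcal/mol in electronic energy between the reactant and the product, each at its lowest located minimum at ωB97X-D/6-311+G(d,p)//B3LYP-D3(BJ)/def2-SVP in the gas phase.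

A sceptic still wants each difference in the barrier spelled out, level by level, with its sign. How large is each one, counted against the level of the geometry? Going from B3LYP-D3(BJ)/def2-SVP to B3LYP-D3(BJ)/6-31G(d)//B3LYP-D3(BJ)/def2-SVP, in electronic energy in the gas phase, moves the barrier, counted from the reactant at its lowest located minimum, by 0.2 kcal/mol: the two values count as about the same. For the next level, going from B3LYP-D3(BJ)/def2-SVP to M06-2X/def2-TZVP//B3LYP-D3(BJ)/def2-SVP, in electronic energy in the gas phase, raises the barrier, counted from the reactant at its lowest located minimum, by 6.8 kcal/mol. And for the remaining one, going from B3LYP-D3(BJ)/def2-SVP to ωB97X-D/6-311+G(d,p)//B3LYP-D3(BJ)/def2-SVP, in electronic energy in the gas phase, raises the barrier, counted from the reactant at its lowest located minimum, by 3.5 kcal/mol.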